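Which bonds have to be made and broken here? Read them off the reaction as drawn: `CC(=O)c1ccc(-c2cc[n:1][c:4]([N:3]=[N+:7]=[N-:9])c2)cc1>>CC(=O)c1ccc(-c2cc[n:1]3[c:4](c2)[n:3][n:7][n:9]3)cc1`. As drawn, from left to right, this step is an azide-tetrazole ring closure.

Start with N1-N9: that is the one bond you have to form. Nothing breaks, and you can check that yourself: every atom on the left keeps each neighbour it has there. Further bonds change in order: C4-N3, N3-N7 and N7-N9 all become part of an aromatic ring.

What are you looking at on the left? A pyridine ring, with N1 as its ring nitrogen, bonded to its two ring neighbours and to nothing else. C4 stands next to N1 and carries the azide group, a chain of three nitrogens running from C4 through N3 and N7 to N9. As drawn, N3 is single-bonded to C4 and double-bonded to N7. N7 carries a formal positive charge, N9 carries a formal negative charge, and N7-N9 is drawn double.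

Where is the rest of the molecule? The pyridine carbon para to N1 carries a benzene ring, and the para position of that benzene ring carries an acetyl group. These atoms have no labels, and their bonds stay as drawn.

And on the right? The new feature is a five-membered ring of N1, C4, N3, N7 and N9, fused to the six-membered ring through the shared atoms N1 and C4. N1 now bears three ring bonds, N9 is joined to both N1 and N7, and the formal charges of the azide group are gone.

Barriers from the reactant at its lowest located minimum, in electronic energy, in the gas phase, on geometries optimised at B3LYP-D3(BJ)/def2-SVP. Between B3LYP/def2-SVP and B3LYP-D3(BJ)/def2-SVP this step's barrier moves by -0.6 kcal/mol: from 21.3 kcal/mol to 20.7 kcal/mol. That move has a median of -0.6 kcal/mol in its class (355 steps computed alike) and runs from -1.0 kcal/mol to -0.5 kcal/mol in eight of ten: this step lies inside that span. In eight of ten or more of these steps the class's median, added to the barrier at B3LYP/def2-SVP, gave the barrier at B3LYP-D3(BJ)/def2-SVP to within 0.4 kcal/mol: on a next step of the class computed alike allow for that much. On this step itself 21.3 kcal/mol with the median added gives 20.7 kcal/mol, 0.0 kcal/mol from the 20.7 kcal/mol at B3LYP-D3(BJ)/def2-SVP: within that allowance.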